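What the forecaster could see were the two structures, the bonds that change, the level and the medium; what it could not see was any number from the calculation. The step as drawn is `COC(=O)C[C:9](=[O:7])[CH2:6][Si:5](C)(C)C>>COC(=O)C[C:9]([O:7][Si:5](C)(C)C)=[CH2:6]`. As drawn, from left to right, this step is a 1,3-shift of a silyl group from carbon to oxygen.

For a synthetic chemist the left side is a ketone with a trimethylsilyl group on the neighbouring carbon, and the right side is a silyl enol ether. On the left, Si5 carries three methyl groups and sits on C6, a methylene carbon joined to the carbonyl carbon C9. C9 holds O7 by a double bond, and its third neighbour is a methylene that leads to the methyl ester group. On the right, Si5 sits on O7 and C6 is a methylene end. Both sides hold the same atoms, so this is one molecule rearranging. Si5-O7 forms and Si5-C6 breaks. C6-C9 rises to a double bond and C9-O7 drops to a single bond.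

The forecaster pictured a transition state in which silicon would bridge C6 and O7 and become five-coordinate. It reasoned that silicon would tolerate such an arrangement reasonably well. The forecaster thought that the bridged array and the loosening of a fairly strong silicon-carbon bond would still have to be paid for in energy. It expected those two costs to set the height of the barrier. The forecaster reasoned that both partial bonds would be stretched at the transition state, Si5-C6 past its reactant value and Si5-O7 past its product value. The two should be stretched by comparable fractions, and the carbon-oxygen bond should lie roughly midway between double and single. The forecaster concluded that the transition state would sit near the middle of the path.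

Three questions are open from here: how high the step is, how long the two silicon bonds are at the saddle point, and where that saddle point lies along the path. Turning to the calculation, the path runs in one stage. The level is B3LYP-D3(BJ)/def2-SVP in the gas phase and the energies are given in electronic energy, unless something else is named; a barrier is counted from the minimum at the reactant end of the path. For the overall energy change of the step, the calculation gives a -8.2 kcal/mol reaction energy in electronic energy between the minima at the two ends of the path at B3LYP-D3(BJ)/def2-SVP in the gas phase.

A change of medium is a quick thing to check. Going from the gas phase to the SMD (solvation model based on density) continuum model of acetonitrile at B3LYP-D3(BJ)/def2-SVP, in electronic energy, moves the barrier, counted from the reactant at its lowest located minimum, by 0.4 kcal/mol, which counts as about the same. Going from the gas phase to the SMD (solvation model based on density) continuum model of toluene at B3LYP-D3(BJ)/def2-SVP, in electronic energy, moves the barrier, counted from the reactant at its lowest located minimum, by 0.4 kcal/mol, which counts as about the same.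

The same saddle point and minima can also be put through other methods, with the geometries held fixed. Changing the basis set gives a barrier of 34.5 kcal/mol in electronic energy above the minimum at the reactant end of the path at B3LYP-D3(BJ)/def2-TZVP//B3LYP-D3(BJ)/def2-SVP in the gas phase. Next comes a barrier of 35.1 kcal/mol in electronic energy above the minimum at the reactant end of the path at PBE0-D3(BJ)/def2-SVP//B3LYP-D3(BJ)/def2-SVP in the gas phase. Another functional gives a barrier of 38.4 kcal/mol in electronic energy above the minimum at the reactant end of the path at ωB97X-D/6-311+G(d,p)//B3LYP-D3(BJ)/def2-SVP in the gas phase. The reference figure is a barrier of 36.0 kcal/mol in electronic energy above the minimum at the reactant end of the path at B3LYP-D3(BJ)/def2-SVP in the gas phase. The blind forecast of 30.0 kcal/mol for the barrier in electronic energy above the minimum at the reactant end of the path at B3LYP-D3(BJ)/def2-SVP in the gas phase came out 6.0 kcal/mol too low.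

Now the geometry of the saddle point. The bond to carbon appears as Si5-C6 at 1.93 Å at the reactant end of the path and as Si5-C6 at 2.31 Å at the transition state. On the breaking bond, the forecast of 2.25 Å for Si5-C6 came out 0.06 Å too short, which counts as a hit. The optimised structures place the bond to oxygen as Si5-O7 at 2.02 Å and as Si5-O7 at 1.70 Å at the product end of the path. The blind forecast of 1.95 Å for Si5-O7 at the transition state came out 0.07 Å too short, which counts as a hit.

To read the saddle point beyond its distances, two conventions are needed: charges are IAO charges and bond orders are Wiberg bond orders in the IAO basis. The calculation puts the two silicon bonds at an Si5-O7 bond order of 0.37 at the transition state and an Si5-C6 bond order of 0.34. In the carbon and oxygen framework, the same structure has a C6-C9 bond order of 1.40 and a C9-O7 bond order of 1.37. Silicon carries 1.12 e on Si5 at the reactant end of the path and 1.21 e on Si5 at the transition state. The oxygen atom holds -0.42 e on O7 at the reactant end of the path and -0.53 e on O7 at the transition state. The methylene carbon holds -0.57 e on C6 at the reactant end of the path and -0.53 e on C6 at the transition state.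

That leaves the position of the saddle point. Si5-O7 stands at 48% of its change in bond order, and Si5-C6 stands at 58% of its change in bond order. On average the two forming and breaking bonds stand at 53% of their change in bond order, with a synchronicity of 0.91 at the transition state. On the place along the path, the blind forecast that the transition state would be central holds: this is a central transition state.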